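`CC(=O)c1cc(C)[c:8]([N:3]=[N+:1]=[N-:6])[n:2]c1`

On the board we have a pyridine ring with an azide group on C8, and C8 is bonded to the ring nitrogen N2. The carbon on the other side of C8 carries a methyl group, and this methyl group stays the same in both molecules. The acetyl member runs as `CC(=O)c1cc(C)[c:8]([N:3]=[N+:1]=[N-:6])[n:2]c1>>CC(=O)c1cc(C)[c:8]2[n:2](c1)[n:6][n:1][n:3]2`, and the ethoxy member runs as `CCOc1cc(C)[c:8]([N:3]=[N+:1]=[N-:6])[n:2]c1>>CCOc1cc(C)[c:8]2[n:2](c1)[n:6][n:1][n:3]2`.

Reading the drawing, N6, the end of the azide, bonds to N2: N2-N6 forms. A second ring closes, fused to the pyridine ring, with C8, N3, N1, N6 and N2 as its atoms.

One thing differs between the two: the group across the ring from C8, acetyl in one member and ethoxy in the other. That group stands on a ring carbon that gains no bond and loses none. This carbon is bonded to neither N2 nor C8, and a ring carbon bearing only a hydrogen lies between it and N2.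

Does a change this remote reach the barrier at all? If it does, which member has the lower one, and by how much? Does the change show at N2-N6, the one bond that the drawing says must form? And where does each step end?

We turn to the energies now, and what follows is electronic energy at ωB97M-V/def2-TZVP on geometries from B3LYP-D3(BJ)/def2-SVP in the gas phase, with each barrier counted from the reactant at its lowest located minimum, wherever nothing else is named. For the barrier, from the acetyl member to the ethoxy member the barrier in electronic energy above the reactant at its lowest located minimum at ωB97M-V/def2-TZVP//B3LYP-D3(BJ)/def2-SVP in the gas phase goes up by 1.1 kcal/mol, from 19.7 kcal/mol to 20.8 kcal/mol.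

Now the two transition states, starting from the new bond. Setting them side by side, N2-N6 at the transition state of the acetyl member, 1.99 Å, and that bond at the transition state of the ethoxy member, 1.99 Å, are about the same. For how far the bonds have come, bond orders are Wiberg bond orders in the IAO basis, at B3LYP-D3(BJ)/def2-SVP. As for the position along the path, the transition state is early in both members.

Where does each step end? Both products carry the new ring, and for their energies, the reaction energy in electronic energy between the reactant and the product, each at its lowest located minimum at ωB97M-V/def2-TZVP//B3LYP-D3(BJ)/def2-SVP in the gas phase for the acetyl member, -4.7 kcal/mol, is higher than that for the ethoxy member, -6.7 kcal/mol.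

Last, we return to the barrier of each member, and here the barrier in electronic energy above the reactant at its lowest located minimum at B3LYP-D3(BJ)/def2-SVP in the gas phase for the acetyl member, 20.0 kcal/mol, is lower than that for the ethoxy member, 21.1 kcal/mol.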